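When you reach the top of this climb, which has come further, the bond forming at sulfur or the bond breaking at oxygen? Here is the step as drawn: `O=[S@@:4](c1c(F)c(F)c(F)c(F)c1F)[O:1][CH2:3][C:9]#[CH:2]>>O=[S@:4](c1c(F)c(F)c(F)c(F)c1F)([CH:2]=[C:9]=[CH2:3])=[O:1]`. As drawn, from left to right, this step is a [2,3] rearrangement of a propargyl sulfinate to an allenyl sulfone.

Start on the left. S4 carries the pentafluorophenyl ring, a doubly bonded oxygen and O1, and O1 is joined to the methylene carbon C3. C3 is joined to C9, and C9 is triple-bonded to the terminal carbon C2. Now look right. C2 is bonded to S4, and C3 has lost O1. So you need one new bond, C2-S4, and one broken bond, C3-O1. What about the rest of the chain? C9-C3 rises to a double bond, O1-S4 rises to a double bond, and C2-C9 drops to a double bond.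

Is there an intermediate on the way? Along the path the bonds change in one stage. In the calculation, the reacting atoms form a ring of five atoms at the transition state. By bond order is meant the Wiberg bond order in the IAO basis, by charge the IAO charge, at B3LYP-D3(BJ)/def2-SVP.

What does the saddle point look like? The optimised structure has 1.98 Å for C2-S4 and 1.66 Å for C3-O1 at the transition state. How far has each bond come? C2-S4 stands at 76% of its change in bond order, and C3-O1 stands at 32% of its change in bond order. There is your answer to the opening question: along the path C3-O1 lags behind C2-S4. And where does the saddle point lie between the two ends? This is a central transition state, with a synchronicity of 0.59 at the transition state.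

Sulfur takes on the new carbon bond, so what does its charge do? The calculation has S4 with a charge of 1.27 e at the reactant end of the path, then S4 with a charge of 1.66 e at the transition state.

Now, how high is the climb? Read every energy as electronic energy at B3LYP-D3(BJ)/def2-TZVP on geometries from B3LYP-D3(BJ)/def2-SVP in the gas phase unless the sentence names something else, and every barrier as measured from the reactant at its lowest located minimum. The calculation gives a 31.4 kcal/mol barrier at B3LYP-D3(BJ)/def2-TZVP//B3LYP-D3(BJ)/def2-SVP in the gas phase, in electronic energy, above the reactant at its lowest located minimum. And where does the step end? It ends at a reaction energy of -11.6 kcal/mol at B3LYP-D3(BJ)/def2-TZVP//B3LYP-D3(BJ)/def2-SVP in the gas phase, in electronic energy, between the reactant and the product, each at its lowest located minimum.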